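I look at what is drawn: `N(/OC(=O)[CH:3]=[CH2:1])=C(/N1[C@@H](CC(=N1)C)c1ccc(cc1)OCc1ccc(F)cc1)C.C1C[CH:7]CCC1>>N1=C(C)C[C@H](N1/C(C)=N\OC(=O)[CH:3][CH2:1][CH:7]1CCCCC1)c1ccc(OCc2ccc(cc2)F)cc1`. C1 is a methylene end, double-bonded to C3. C3 carries one hydrogen and the carbonyl group. That carbonyl carbon bears an oxygen, and this oxygen sits on an imine nitrogen. The rest of the substrate lies beyond that nitrogen. C7 is the radical centre of the cyclohexyl radical, a ring carbon with one hydrogen.

In kind, the step is an addition of a carbon radical to the methylene carbon of an alkene that bears a carbonyl group.

So C1-C7 forms. C1-C3 turns into a single bond, and in the product C3 carries the radical.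

What should this step cost? From the structures one would expect the oxime ester to be a fairly electron-poor acyl unit. The forecaster reasoned that this would make the alkene a somewhat better acceptor. It thought the nucleophilic cyclohexyl radical should stabilise the transition state through polar charge transfer. The forecaster expected a strongly exothermic step, so it expected an early transition state with a long forming bond. It reasoned that the partners would lose some dispersion contact at the attack geometry, and it expected this to add to the barrier.

I commit to the geometry now. The calculation shows C1-C7 at 2.30 Å at the saddle, with C1-C3 at 1.35 Å at the saddle point. The forecast of 2.32 Å for C1-C7 turned out 0.02 Å too long. I compare C1-C3 at 1.33 Å at the path's start. On the other side stand C1-C3 at 1.48 Å at the product end and C1-C7 at 1.54 Å in the path's last minimum.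

Now the energy. Gas-phase electronic energy is meant, counted from the two partners' complex. The neural network potential OrbMol v2 produced both energies and geometries. For the height I get a barrier of 6.4 kcal/mol. The blind guess of 6.5 kcal/mol for the barrier lay 0.1 kcal/mol too high. One question remains: where does the step finish? The calculation finds a -25.2 kcal/mol reaction energy, from one end of the path to the other. The start is one located arrangement of the partners, in one conformer, which need not be the lowest. The potential was built to copy ωB97M-V with def2-TZVPD.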